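`[H]/[N:3]=[C:5]1\[CH:6]=[CH:15]C[CH:1]=[CH:16][NH:11]1>>C1[CH:15]2[CH:6]=[C:5]([NH2:3])[N:11]=[CH:16][CH:1]12` is the first reaction and `[H]/[N:2]=[CH:7]\[C:13](N)=[CH:10]\C>>C[CH:10]1[NH:2][CH:7]=[C:13]1N` is the second reaction. Question to keep in view: between the cyclic amidine that moves a hydrogen while it closes a cyclopropane and the open azadiene that closes to a four-membered ring, which has the higher barrier in electronic energy, and where do the two stand relative to each other in free energy?

Reactant of the first reaction: `[H]/[N:3]=[C:5]1\[CH:6]=[CH:15]C[CH:1]=[CH:16][NH:11]1`. It is a seven-membered ring with one nitrogen and six carbons. Going round from N11: C5, C6, C15, an unlabelled methylene carbon, C1, C16, then N11 again. C5 is doubly bonded to an exocyclic imine nitrogen, N3, and N3 has one hydrogen of its own. N11 carries H11. N3, C5 and N11 make up a cyclic amidine: one carbon, doubly bonded to one nitrogen and singly bonded to the other. The ring holds two carbon-carbon double bonds, one between C6 and C15 and one between C1 and C16. The methylene carbon is the single atom between C15 and C1. Hydrogen count off the drawing: one on N3, one on N11, one each on C6, C15, C1 and C16, two on the methylene carbon. That makes eight bonds to hydrogen.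

What changes there: two bonds form and one breaks. C1-C15 forms across the methylene carbon. N3-H11 forms and N11-H11 breaks, which takes the hydrogen from the ring nitrogen to the exocyclic one. Everything else is a reshuffle of double bonds. C15-C6 drops to a single bond, C5-C6 rises to a double bond, C5-N3 drops to a single bond, C16-N11 rises to a double bond, and C1-C16 drops to a single bond. At the saddle point the reacting atoms form a ring of eight atoms.

The product `C1[CH:15]2[CH:6]=[C:5]([NH2:3])[N:11]=[CH:16][CH:1]12` is bicyclic. C15, the methylene carbon and C1 make a three-membered ring, a cyclopropane. C5, C6, C15, C1, C16 and N11 make a six-membered ring, and the two rings share the edge between C1 and C15. N3 is now a primary amino group on C5, holding its old hydrogen plus the former H11. N11 has given up its hydrogen and is a ring imine nitrogen, doubly bonded to C16. New at the end: the cyclopropane, the amino group, the ring imine, a double bond between C5 and C6. Gone: the seven-membered ring, the exocyclic imine, both of the original carbon-carbon double bonds.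

Reactant of the second reaction: `[H]/[N:2]=[CH:7]\[C:13](N)=[CH:10]\C`. This one is an open chain. N2 is an imine nitrogen with one hydrogen, doubly bonded to C7. C7 is singly bonded to C13. C13 carries an amino group and is doubly bonded to C10. C10 carries a methyl group and one hydrogen. N2, C7, C13 and C10 are a four-atom azadiene chain. Hydrogen count: one on N2, one on C7, two on the amino group, one on C10, three on the methyl group. Eight bonds to hydrogen again.

What changes there: one bond forms and none breaks. C10-N2 forms between the two ends of the chain. C13-C10 drops to a single bond, C13-C7 rises to a double bond, and C7-N2 drops to a single bond. The reacting atoms form a ring of four atoms at the saddle point. The product `C[CH:10]1[NH:2][CH:7]=[C:13]1N` is a four-membered ring of N2, C7, C13 and C10. N2 keeps its hydrogen and is an amine nitrogen in the ring. The one double bond lies between C7 and C13, the amino group still sits on C13, and C10 is a saturated carbon with its methyl group.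

Alike, from the drawings: each starts with an imine nitrogen bearing a hydrogen, each closes a small ring, each ends with an amino group on a doubly bonded carbon, and each reactant has eight bonds to hydrogen. Unlike: a ring against a chain; a new carbon-carbon bond against a new carbon-nitrogen bond; a three-membered ring against a four-membered one; an amino group made in the course of the reaction against one present from the start; eight reacting atoms against four. Reading the two lists of changing bonds side by side, one or more of the bonds that form or break in the first reaction end at a hydrogen atom, in the second reaction none does; both start from one molecule and end as one.

The level is ωB97M-V/def2-TZVP on geometries from B3LYP-D3(BJ)/def2-SVP in the gas phase throughout; each barrier is counted from the minimum at the reactant end of the path. Temperature 298.15 K; zero-point and thermal terms from a frequency calculation at B3LYP-D3(BJ)/def2-SVP. From electronic energy to free energy, the first reaction's barrier in kcal/mol reads 57.7 (electronic energy), 53.4 (zero-point energy added), 53.1 (enthalpy), 54.2 (free energy, harmonic, 1 atm), 53.9 (free energy, low modes after Grimme, 1 M). From electronic energy to free energy, the second reaction's barrier in kcal/mol reads 53.3 (electronic energy), 52.6 (zero-point energy added), 52.0 (enthalpy), 53.8 (free energy, harmonic, 1 atm), 53.4 (free energy, low modes after Grimme, 1 M). From 1 atm to 1 M neither free-energy barrier moves: in each reaction one species becomes one saddle point. What is left of the last step once the standard state is set aside, -0.3 in the first reaction and -0.4 kcal/mol in the second, is the low modes' treatment after Grimme.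

For the amidine rearrangement and the azadiene ring closure, with zero-point energy the first reaction's barrier changes by -4.3 and the second reaction's by -0.7 kcal/mol: the lower step, by 3.6 kcal/mol, is the first reaction's. With the bonds to hydrogen of each reactant already counted off the drawings, above 2,500 cm-1 the first reaction has eight modes in the reactant and seven at the saddle point, the second eight and eight; in both the first count equals the number of bonds to hydrogen atoms; in the first reaction one bond to hydrogen breaks, N11-H11, and one such mode is missing at the saddle point; in the second reaction none breaks and none is missing. Split along the same line for the amidine and the azadiene, of the two zero-point steps the modes above 2,500 cm-1 give -4.5 in the first reaction and +0.2 kcal/mol in the second, 4.7 kcal/mol apart, the lower in the first reaction; all other modes together give +0.2 in the first and -0.9 kcal/mol in the second. In my pair, a rearrangement that moves a hydrogen next to a ring closure that leaves every hydrogen in place, the zero-point step is the lower where a hydrogen is among the atoms whose bonds form or break, as in 79 of 100 pairs of this kind. The modes above 2,500 cm-1 are the stretches of the bonds to hydrogen; in the first reaction the hydrogen whose bond breaks has no such stretch at the saddle point, and that stretch's zero-point energy comes off the barrier. Taking the amidine, with its hydrogen going from the ring nitrogen to the exocyclic one: -4.3 kcal/mol is the first reaction's zero-point step; the 276 reactions from one molecule, where a hydrogen goes from nitrogen to nitrogen, have a median of -3.5, with the first tenth at -4.4 and the last at -2.5 kcal/mol: it lies between the two tenths. Turning to the azadiene, whose changing bonds run round a ring of four atoms, among the 2,894 reactions from one molecule with no hydrogen among the atoms whose bonds form or break, whose changing bonds close a ring of four, the zero-point step has a median of -1.9 and its first and last tenth at -3.3 and -0.8 kcal/mol: the second reaction's, -0.7 kcal/mol, lies above the last. Finally, amidine rearrangement against azadiene closure: in electronic energy the first reaction's barrier is the higher by 4.4 kcal/mol; in free energy (low modes after Grimme, 1 M) the two lie within 1.0 kcal/mol of each other: the gap has closed to within that mark.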